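Which way round does the chlorine-bearing alkyne add to this ring, and what does each way take?

Let us begin with what is drawn. The ring partner is `O=C1CC[N+:2](=[CH2:3])[N-:1]1`. It is a five-membered ring in which N1 carries the formal negative charge and stands next to the ring carbonyl carbon, while N2 carries the formal positive charge and holds the methylene carbon C3 by a double bond. The alkyne is `Cl[C:7]#[CH:5]`: C7 bears the chlorine and C5 bears the hydrogen. The reacting ends of the ring partner are N1 and C3. Each alkyne carbon goes to one of them, and that leaves two ways round.

On the substituted carbon at nitrogen path, `O=C1CC[N+:2](=[CH2:3])[N-:1]1.Cl[C:7]#[CH:5]>>O=C1CC[N:2]2[CH2:3][CH:5]=[C:7](Cl)[N:1]12`, C3-C5 forms and N1-C7 forms, and the chlorine ends up on the carbon bonded to N1, in `O=C1CCN2CC=C(Cl)N12`. On the substituted carbon at carbon path, `O=C1CC[N+:2](=[CH2:3])[N-:1]1.Cl[C:7]#[CH:5]>>O=C1CC[N:2]2[CH2:3][C:7](Cl)=[CH:5][N:1]12`, C3-C7 forms and N1-C5 forms, and the chlorine ends up on the carbon bonded to C3, in `O=C1CC[N:2]2[CH2:3][C:7](Cl)=[CH:5][N:1]12`. In both branches, C3-N2 drops to a single bond, and the triple bond between C5 and C7 becomes a double bond.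

What would one expect from the structures alone? The forecaster reasoned that the chlorine would polarize the triple bond and leave C5 as the electron-poor carbon, which is probably mistaken, since in the usual picture C5 is the more electron-rich alkyne carbon. It reasoned that N1 would be the nucleophilic end of the ring partner and that C3 would be the electrophilic end. On the forecaster's premises, bonding N1 to C5 should match those polarities and should place building charge on C7 next to the chlorine that could hold it. N1 approaching C7 would run against the supposed polarization, and that approach would also press the chlorine against the ring carbonyl. The forecaster expected that the substituted carbon at carbon path would have the lower barrier.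

Now for the energies. Unless something else is named, an energy here is an electronic energy at ωB97M-V/def2-TZVP on geometries from B3LYP-D3(BJ)/def2-SVP in the gas phase and a barrier is counted from the separated molecules. The blind forecast that the substituted carbon at carbon path would have the lower barrier does not hold: the barrier in electronic energy above the separated molecules at ωB97M-V/def2-TZVP//B3LYP-D3(BJ)/def2-SVP in the gas phase on the substituted carbon at carbon path, 10.0 kcal/mol, and that on the substituted carbon at nitrogen path, 10.1 kcal/mol, are about the same.

Next we follow each branch to its saddle point, and for that we need a yardstick: by bond order is meant the Wiberg bond order in the IAO basis, at B3LYP-D3(BJ)/def2-SVP. Take the branch that joins C3 to C7 and N1 to C5. Its transition state has C3-C7 at 2.23 Å and N1-C5 at 2.29 Å at the transition state of the substituted carbon at carbon path. The branch that joins C3 to C5 and N1 to C7 shows C3-C5 at 2.22 Å and N1-C7 at 2.37 Å at the transition state of the substituted carbon at nitrogen path. Where do these geometries stand along the path? The transition state is early in both paths.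

With both saddle points in view, return to their heights. The barrier in electronic energy above the separated molecules at ωB97M-V/def2-TZVP//B3LYP-D3(BJ)/def2-SVP in the gas phase of the substituted carbon at nitrogen path and that of the substituted carbon at carbon path lie 0.1 kcal/mol apart, which counts as about the same. The substituted carbon at carbon path and the substituted carbon at nitrogen path lie too close to name a winner.

What can still be told apart at the transition states? First, how far the forming bonds have come: the mean share of their change in bond order that the two forming bonds have made at the transition state of the substituted carbon at carbon path, 27%, and that at the transition state of the substituted carbon at nitrogen path, 25%, are about the same. Second, how evenly the two bonds of each pair have moved: the synchronicity at the transition state of the substituted carbon at carbon path, 0.86, is larger than that at the transition state of the substituted carbon at nitrogen path, 0.78.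

The geometry calculation has barriers of its own: the barrier in electronic energy above the separated molecules at B3LYP-D3(BJ)/def2-SVP in the gas phase on the substituted carbon at carbon path, 6.0 kcal/mol, and that on the substituted carbon at nitrogen path, 5.9 kcal/mol, are about the same. Last, the two products: the reaction energy in electronic energy between the separate, relaxed molecules of the two sides at ωB97M-V/def2-TZVP//B3LYP-D3(BJ)/def2-SVP in the gas phase on the substituted carbon at nitrogen path, -61.3 kcal/mol, is higher than that on the substituted carbon at carbon path, -64.2 kcal/mol.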